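`CC(C)(C)O[C:9]#[C:4][CH2:7][O:6][CH:3]=[CH2:2]`

Read the left-hand structure from its vinyl end: a terminal methylene C2 is double-bonded to C3, C3 bears one hydrogen and the ether oxygen O6, then come the methylene C7 and the alkyne carbons C4 and C9, and C9 carries a tert-butoxy group. The reaction as drawn is `CC(C)(C)O[C:9]#[C:4][CH2:7][O:6][CH:3]=[CH2:2]>>CC(C)(C)O[C:9]([CH2:2][CH:3]=[O:6])=[C:4]=[CH2:7]`. As drawn, from left to right, this step is a propargyl Claisen-type [3,3]-sigmatropic rearrangement to an allene.

The reactant is an open chain with no ring in it. O6 has a vinyl group on one side and a propargyl group on the other, and the alkyne has oxygen directly on C9. C4 and C9 carry no hydrogen, and the two ends of the reacting stretch are the methylene C2 and the alkyne carbon C9.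

Six bonds change. C2-C9 forms, joining those two ends, and O6-C7 breaks. The other four remain as links between the same atoms and change their order: C3-O6 rises to a double bond, C2-C3 drops to a single bond, C7-C4 rises to a double bond, and C4-C9 drops from a triple to a double bond. At the saddle point the reacting atoms C2, C3, O6, C7, C4 and C9 form a ring of six atoms. No hydrogen changes its carbon, and the tert-butoxy group stays on C9 with its three methyl groups untouched.

The product is again an open chain. New in it are an aldehyde at C3, with O6 as its carbonyl oxygen, and an allene made of C7, C4 and C9. C4 is the middle carbon of that allene, and C9 now bears the tert-butoxy group and the methylene C2, which links the allene to the aldehyde. O6 and C7, once bonded to each other, are now the two ends of the chain.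

B3LYP-D3(BJ)/def2-SVP for energies, geometries and harmonic frequencies alike, an ideal gas at 298.15 K and 1 atm; in this class one molecule passes through the saddle point, and barriers count from the reactant at its lowest located minimum. Added here are the changes in zero-point energy and thermal enthalpy and the entropy term, which is minus the temperature times the change in entropy. This reaction's barrier: 26.1 kcal/mol in electronic energy, 25.4 kcal/mol in free energy; the correction is -0.7 kcal/mol. 177 reactions counted for the class: a median correction of -0.6 kcal/mol, four in five between -1.4 kcal/mol and +0.5 kcal/mol; here it lies inside that range. Among these reactions a correction of -0.6 kcal/mol brought the electronic barrier to the one in free energy, within a margin of 1.1 kcal/mol, in at least four cases in five. Here: 25.5 kcal/mol with the median correction, 25.4 kcal/mol by the calculation: 0.1 kcal/mol apart, inside the margin.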